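`C[C@@:4]1(c2ccncc2)[CH2:7][CH:5]=[N:8]1>>C/[C:4](c1ccncc1)=[N:8]\[CH:5]=[CH2:7]`

`C[C@@:4]1(c2ccoc2)[CH2:7][CH:5]=[N:8]1>>C/[C:4](c1ccoc1)=[N:8]\[CH:5]=[CH2:7]`

Read from left to right, both reactions drawn here are of one class: each is a four-electron ring opening of a 1-azetine.

Same in both: a four-membered ring of C4, C7, C5 and N8, with C5 and N8 doubly bonded, C7 a methylene carbon between C4 and C5, and a methyl group on C4. In the 4-pyridyl member and the 3-furyl member alike, C7-C4 breaks, and the ring opens at that bond. As drawn, C7-C5 rises to a double bond, N8-C4 rises to a double bond, and C5-N8 drops to a single bond. The one change between the members is the ring group on C4. The 4-pyridyl member has a pyridine ring there, joined through the carbon across from its ring nitrogen. The 3-furyl member has a furan ring, joined through a carbon with no direct bond to the ring oxygen. This group sits directly on a reacting atom: C4 gives up C7 and keeps the group, the methyl group and N8. Neither the pyridine nitrogen nor the furan oxygen is a labelled atom. Each product is an open-chain imine: C5 and C7 make a vinyl group on N8, and N8 is doubly bonded to C4, which carries the methyl group and that member's ring group.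

No lower barrier is named where the two lie within 1.0 kcal/mol; one set of geometries, from B3LYP-D3(BJ)/def2-SVP, serves both levels; the barriers are given in electronic energy, in the gas phase; either member's barrier starts from the reactant at its lowest located minimum.

At B3LYP/def2-SVP the barrier is 31.7 kcal/mol for the 4-pyridyl member and 29.8 kcal/mol for the 3-furyl member; between the two lies a gap of 1.9 kcal/mol, the 3-furyl member being the lower.

At B3LYP-D3(BJ)/def2-SVP, the 4-pyridyl member has a barrier of 31.6 kcal/mol and the 3-furyl member one of 29.6 kcal/mol, a gap of 2.0 kcal/mol with the 3-furyl member as the lower.

The 4-pyridyl member's barrier moves by -0.1 kcal/mol from B3LYP/def2-SVP to B3LYP-D3(BJ)/def2-SVP, the 3-furyl member's by -0.2 kcal/mol; with its sign, as the 3-furyl member's barrier less the 4-pyridyl member's, the gap reads -1.9 kcal/mol and then -2.0 kcal/mol: a move of 0.1 kcal/mol.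

For the 399 pairs counted in this class, which 336 reactions make up, the sizes of the moves have these medians: 0.3 kcal/mol for a barrier, 0.2 kcal/mol for a gap; for eight of ten gaps the move is 0.8 kcal/mol or less; counted over the 266 pairs whose gap is called at B3LYP/def2-SVP: the same order at B3LYP-D3(BJ)/def2-SVP in 254, the other order in none, too close to call in 12; this pair is one of those counted.

With a further pair of the class in view, the gap at B3LYP/def2-SVP carries over to B3LYP-D3(BJ)/def2-SVP as it is, within 0.8 kcal/mol in eight cases of ten; against a gap's 0.2 kcal/mol, a barrier's own median move is 0.3 kcal/mol: more, but not twice as much; what is counted is what the change of level does to a pair's gap, not the error of either level.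

With 0.1 kcal/mol, the move of this pair's gap lies within the allowance of 0.8 kcal/mol; the order of the two holds, with the 3-furyl member the lower at B3LYP/def2-SVP as at B3LYP-D3(BJ)/def2-SVP.

How often such an estimate holds was counted on some computed cases of the class; for further cases it may hold less often.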